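Study notes, diazo step. Start at the reactant end of the path, where every bond is still as drawn. On one side sits `Clc1ccc([CH:3]=[N+:9]=[N-:5])cc1`: C3 carries one hydrogen and a chlorine-bearing benzene ring, and it is joined to N9, which has the formal plus charge. N9 is joined in turn to N5, which has the formal minus charge. On the other side sits `C[C:8]#[C:4]CC#N`: C4 and C8 share a triple bond, with a methyl group on C8 and a methylene bearing the cyano group on C4. The reaction as drawn is `Clc1ccc([CH:3]=[N+:9]=[N-:5])cc1.C[C:8]#[C:4]CC#N>>C[C:8]1=[C:4](CC#N)[C@H:3](c2ccc(Cl)cc2)[N:9]=[N:5]1`.

The step drawn here, read from left to right, is a 1,3-dipolar cycloaddition of a diazo compound to an alkyne.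

Now the drawing, bond by bond. C3-C4 forms and N5-C8 forms, which makes two new bonds. C3-N9 drops to a single bond. C4-C8 is triple on the left and double on the right. C4 is the alkyne carbon with the methylene and C8 the one with the methyl group, so the ring closes with C3 on one and N5 on the other. The product holds a five-membered ring with one carbon-carbon double bond and one nitrogen-nitrogen double bond. On the right, C3 has four neighbours: its hydrogen, the aryl ring, N9 and C4. The formal charges on N9 and N5 are gone in the product as drawn. What the drawing leaves open is the height of the path and the place of its top.

Now the path. What follows is electronic energy at B3LYP-D3(BJ)/def2-SVP in the gas phase, with each barrier counted from the complex of the two partners, wherever nothing else is named. Bond orders are Wiberg bond orders in the IAO basis.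

Look at the distances C3-C4 and N5-C8: the point at 24% of the stretch of the path in which the bonds change has an electronic energy at B3LYP-D3(BJ)/def2-SVP in the gas phase of 19.5 kcal/mol above the complex of the two partners, with 2.37 Å for C3-C4 (bond order 0.19), 2.36 Å for N5-C8 (0.17).

How high is the barrier? The calculation gives a barrier of 20.8 kcal/mol in electronic energy above the complex of the two partners at B3LYP-D3(BJ)/def2-SVP in the gas phase. Beside it stands a barrier of 22.6 kcal/mol in electronic energy above the complex of the two partners at ωB97M-V/def2-TZVP//B3LYP-D3(BJ)/def2-SVP in the gas phase.

Where does the transition state lie on the stretch in which the bonds change? 33% of the stretch of the path in which the bonds change lies before the transition state.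

How far have the bond changes come at the transition state? Judged by how far the bond changes have come at the transition state, 27% on average (under 40% early, over 60% late), the transition state is early; the per cent of the stretch says where it lies on the way, which is another measure. Along the path the bonds change in one stage.

Look again at C3-C4 and N5-C8: the point at 74% of the stretch of the path in which the bonds change has an electronic energy at B3LYP-D3(BJ)/def2-SVP in the gas phase of 5.4 kcal/mol below the complex of the two partners, with 1.77 Å for C3-C4 (bond order 0.82), 1.85 Å for N5-C8 (0.75).

From the point at 74% of that stretch the energy has 35.2 kcal/mol yet to fall to the minimum at the product end of the path. The step as a whole has a reaction energy of -40.6 kcal/mol in electronic energy between the minima at the two ends of the path at B3LYP-D3(BJ)/def2-SVP in the gas phase.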